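On seeing `[C:1]([O:4][C:2](=[O:9])N(C[C@@H](C)O)c1cc(nc2ccccc12)N1CCc2c(C1)cccc2)(C)([CH3:8])C>>C([C@@H](C)O)N([C:2]([OH:9])=[O:4])c1cc(N2Cc3ccccc3CC2)nc2c1cccc2.[CH2:8]=[C:1](C)C`, the forecaster pictured a single cyclic step with no intermediate. The reaction is a loss of isobutene from a tert-butyl carbamate. What did the forecaster's case rest on? The forecaster reasoned that the two further methyl groups on C1 would stabilise developing positive charge strongly. The transition state should then be very asynchronous and ion-pair-like, with a nearly free tert-butyl cation against a carbamate anion. It expected the proton transfer to be less advanced than the heterolysis. O4-C1 should therefore be greatly stretched. And C8-H8? That bond should be only moderately extended. The forecaster argued that a cation-like methyl hydrogen would be acidic and that the carbonyl oxygen would be a good base. The hydrogen should then sit somewhat nearer carbon than oxygen. What of the height? The forecaster reasoned that nothing in the gas phase would stabilise the charge separation, and it judged the barrier on that ground.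

Before any of this can be tested, a sceptic asks where the numbers come from. Coordinates and energies come from a neural network potential named OrbMol v2. The potential imitates ωB97M-V/def2-TZVPD. A small network taught on like steps at the potential's target DFT level adjusted the electronic energies and left the geometries unchanged. Numbers mean gas-phase electronic energy, counted from the reactant-side minimum.

Begin with the bond that breaks: how long is O4-C1 in each structure? The calculation gives O4-C1 at 1.46 Å at the path's reactant end, set against an O4-C1 distance of 2.17 Å at the saddle. The forecast of 2.40 Å for O4-C1 came out 0.23 Å too long.

The same question goes to C8-H8. Here the structures give C8-H8 of length 1.09 Å at the reactant end and a C8-H8 distance of 1.27 Å in the transition structure. The forecast of 1.27 Å for C8-H8 was right to the printed digit.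

And the bond that forms, O9-H8? The calculation returns O9-H8 of length 1.38 Å at the saddle, beside O9-H8 at 0.98 Å in the path's last minimum.

How much bonding do these distances stand for? Wiberg bond orders stem from GFN2-xTB. On that scale the calculation assigns O9-H8 with a bond order of 0.30 in the transition structure, O4-C1 with a bond order of 0.22 and C8-H8 with a bond order of 0.53. The carbamate and the carbon skeleton need asking about as well. In the drawn reactant C2-O9 is a double bond, and C2-O4 and C1-C8 are single bonds. In the drawn products C2-O9 is a single bond, and C2-O4 and C1-C8 are double bonds. Between those drawn forms, the computed structure carries C2-O9 with a bond order of 1.33 at the saddle, C2-O4 with a bond order of 1.43 and C1-C8 with a bond order of 1.36.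

Only the energies remain. How do the two sides of the step compare? The step comes with a reaction energy of 13.5 kcal/mol between the minima at either end, the products staying together as one complex. How high is the climb between them? Here the calculation arrives at a barrier that comes to 42.7 kcal/mol. The blind guess of 40.0 kcal/mol for the barrier ended up 2.7 kcal/mol too low. The path was followed from one initial conformer. Zero-point energy is missing from the electronic energies, and a hydrogen moves in this step.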